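Two bonds have to break in `C[C@@H:3]1[CH:7]=[C:6](c2ccccc2F)[CH2:1][N:8]=[N:5]1>>C/[CH:3]=[CH:7]/[C:6](c1ccccc1F)=[CH2:1].[N:8]#[N:5]`: C3-N5 and C1-N8. No pair of atoms that is unbonded on the left ends up bonded on the right. What else has to change? C3-C7 rises to a double bond, C6-C1 rises to a double bond, and C7-C6 drops to a single bond. N8-N5 is a double bond on the left and a triple bond on the right. The ring deserves a check as well: C3, C7, C6, C1, N8 and N5 make six ring atoms, with the methyl group on C3 and the fluorophenyl ring on C6. Once C3-N5 and C1-N8 are gone, the nitrogen pair is a molecule of its own and the four carbons form an open chain.

The step drawn here, read from left to right, is a retro-Diels-Alder loss of dinitrogen from a 3,6-dihydropyridazine to a diene.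

A sceptic now asks what a single barrier for this step is worth, since any barrier is a barrier at some level. The saddle point and the minima on both sides were optimised at B3LYP-D3(BJ)/def2-SVP, and every other level here is a single point on those geometries. What does each single point do to the barrier, and what barrier stands at each? For the energies that come next, barriers are counted from the reactant at its lowest located minimum; unless something else is named they are given in electronic energy, in the gas phase, at B3LYP-D3(BJ)/def2-SVP.

What happens at the level whose name stands nearest to that of the geometry's own? Set against B3LYP-D3(BJ)/def2-SVP, B3LYP/6-31G(d)//B3LYP-D3(BJ)/def2-SVP moves the barrier, counted from the reactant at its lowest located minimum, by 0.5 kcal/mol, which counts as about the same, both in electronic energy in the gas phase. And with another functional and another basis set? Set against B3LYP-D3(BJ)/def2-SVP, M06-2X/def2-TZVP//B3LYP-D3(BJ)/def2-SVP raises the barrier, counted from the reactant at its lowest located minimum, by 2.2 kcal/mol, both in electronic energy in the gas phase. One level remains to be asked about. Set against B3LYP-D3(BJ)/def2-SVP, ωB97X-D/def2-TZVP//B3LYP-D3(BJ)/def2-SVP raises the barrier, counted from the reactant at its lowest located minimum, by 4.0 kcal/mol, both in electronic energy in the gas phase.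

Those are differences, and a sceptic wants the barriers themselves, in the same order. In the calculation, with the saddle point and the minima on both sides kept as optimised at B3LYP-D3(BJ)/def2-SVP, the barrier in electronic energy above the reactant at its lowest located minimum in the gas phase comes to 9.9 kcal/mol at B3LYP-D3(BJ)/def2-SVP, 9.4 kcal/mol at B3LYP/6-31G(d), 12.2 kcal/mol at M06-2X/def2-TZVP and 14.0 kcal/mol at ωB97X-D/def2-TZVP.

What remains to be known is the energy between the two ends of the step. The calculation arrives at a -29.8 kcal/mol reaction energy in electronic energy between the separate, relaxed molecules of the two sides at B3LYP-D3(BJ)/def2-SVP in the gas phase. Next stands a -32.5 kcal/mol reaction energy in electronic energy between the separate, relaxed molecules of the two sides at B3LYP/6-31G(d)//B3LYP-D3(BJ)/def2-SVP in the gas phase. Then comes a -35.9 kcal/mol reaction energy in electronic energy between the separate, relaxed molecules of the two sides at M06-2X/def2-TZVP//B3LYP-D3(BJ)/def2-SVP in the gas phase. The last figure is a -33.8 kcal/mol reaction energy in electronic energy between the separate, relaxed molecules of the two sides at ωB97X-D/def2-TZVP//B3LYP-D3(BJ)/def2-SVP in the gas phase.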